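What happens to this ring closure when the difluoromethyl group is exchanged for an oxazol-2-yl ring?

Start with what is drawn. Here is the difluoromethyl member: `COC/[CH:4]=[CH:9]/[CH:2]=[CH2:8].FC(F)C[CH:7]=[O:5]>>COC[C@H:4]1[CH:9]=[CH:2][CH2:8][C@H:7](CC(F)F)[O:5]1`. Here is the oxazol-2-yl member: `COC/[CH:4]=[CH:9]/[CH:2]=[CH2:8].c1coc(C[CH:7]=[O:5])n1>>COC[C@H:4]1[CH:9]=[CH:2][CH2:8][C@H:7](Cc2ncco2)[O:5]1`. The diene is the same in both, `[CH2:8]=[CH:2]/[CH:9]=[CH:4]/COC`, with a methoxymethyl group on C4, one end of the diene. Its other end, C8, is a bare methylene end. The second partner is an aldehyde, with C7 as the carbonyl carbon and O5 as its oxygen. C7 carries one hydrogen and a methylene. Two bonds form, C8-C7 and C4-O5, and a ring of six atoms closes: O5, C4, C9, C2, C8 and C7. C2-C9 rises to a double bond, and C2-C8, C4-C9 and C7-O5 drop to single bonds.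

The group that changes sits on neither reacting carbon. It stands on the methylene attached to C7, outside the new ring.

What could a change at that distance do? The forecaster reasoned that the barrier would depend mainly on how electrophilic the carbonyl would be. Two fluorines should pull on C7 through the methylene and should make C7 more electrophilic. The oxazol-2-yl ring was thought to pull as well, but the forecaster judged that pull to be weaker. The forecaster expected the difluoromethyl member to have the lower barrier, by a small but real margin.

Energies are given in electronic energy at ωB97M-V/def2-TZVP//B3LYP-D3(BJ)/def2-SVP in the gas phase and a barrier is counted from the separated molecules, unless something else is named. Each member's transition state is the exo one; the endo paths are not compared here. The blind forecast that the difluoromethyl member would have the lower barrier does not hold: the barrier in electronic energy above the separated molecules at ωB97M-V/def2-TZVP//B3LYP-D3(BJ)/def2-SVP in the gas phase for the difluoromethyl member, 22.9 kcal/mol, is higher than that for the oxazol-2-yl member, 20.8 kcal/mol. On the size of the gap, the blind forecast of 1.5 kcal/mol for the gap by which the difluoromethyl member would lie below the other, both barriers taken in electronic energy above the separated molecules at ωB97M-V/def2-TZVP//B3LYP-D3(BJ)/def2-SVP in the gas phase, came out 3.6 kcal/mol too large. With the ring in place of the difluoromethyl group, the barrier in electronic energy above the separated molecules at ωB97M-V/def2-TZVP//B3LYP-D3(BJ)/def2-SVP in the gas phase of the oxazol-2-yl member lies 2.1 kcal/mol below that of the difluoromethyl member.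

Now look inside each transition state. By bond order is meant the Wiberg bond order in the IAO basis, by charge the IAO charge, at B3LYP-D3(BJ)/def2-SVP. The methylene stands on C7. The bonds to ask about are C8-C7, then C4-O5, and then the four atoms that carry them. Across all of these, the two members are about the same in the C8-C7 distance, the C4-O5 distance, the charge on C8, the charge on C4, the charge on C7 and the charge on O5, all at the transition state.

Next comes the position of each saddle point on its path: the transition state of the difluoromethyl member is early, and the transition state of the oxazol-2-yl member is central.

Each path ends in the closed ring of its product. For that end of the step, the reaction energy in electronic energy between the separate, relaxed molecules of the two sides at ωB97M-V/def2-TZVP//B3LYP-D3(BJ)/def2-SVP in the gas phase for the difluoromethyl member, -31.2 kcal/mol, is lower than that for the oxazol-2-yl member, -29.9 kcal/mol.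

For comparison, the barrier in electronic energy above the separated molecules at B3LYP-D3(BJ)/def2-SVP in the gas phase for the difluoromethyl member, 15.2 kcal/mol, and that for the oxazol-2-yl member, 14.8 kcal/mol, are about the same.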